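For the step `CC[C@@H:5](C)[C:3](=O)[CH:8]=[N+:4]=[N-:9]>>CC[C@@H:5](C)[CH:8]=[C:3]=O.[N:4]#[N:9]`, which bonds change, and how far along its path does the saddle point lie, both within its class and beside other classes?

C5-C8 has to be made, and C5-C3 and C8-N4 have to be broken: one bond forms and two break. Two further bonds change their order: C3-C8 rises to a double bond, and N4-N9 rises to a triple bond. The reactant is `CC[C@@H:5](C)[C:3](=O)[CH:8]=[N+:4]=[N-:9]`, a diazoketone. In it, C3 is a carbonyl carbon, and C8, joined to C3, carries the diazo group, with a formal positive charge on N4 and a formal negative charge on N9. The products are the ketene `CC[C@@H](C)C=C=O` and dinitrogen, `N#N`.

The step drawn here, read from left to right, is a Wolff rearrangement.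

Now the reacting atoms one at a time, as drawn. C5 is a saturated carbon. It carries a hydrogen, a methyl group and an ethyl group, and its fourth bond goes to C3 in the reactant and to C8 in the ketene. The alkyl group moves as one unit from C3 to C8, and its methyl and ethyl groups take no part in the bond changes. C5 is also a stereocentre, and the two drawings give it the same configuration, with C8 standing in the product where C3 stands in the reactant. C3 carries the carbonyl oxygen on both sides of the arrow. In the reactant it is bonded to the oxygen, C5 and C8; in the ketene it is bonded to the oxygen and C8 alone, as the central carbon of the cumulated pair of double bonds. C8 carries one hydrogen on both sides. Its other two partners are C3 and N4 in the reactant, and C3 and C5 in the ketene. N4 and N9 carry no substituents. They leave as a neutral molecule, and the two formal charges of the diazo group are gone from the products. The five bond changes belong to the same step: one saddle point joins the reactant to the two products.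

At B3LYP-D3(BJ)/def2-SVP in the gas phase: electronic energies, counted from the minimum at the reactant end of the path; a bond's progress is the share made of its change in Wiberg bond order between the path's two ends. 42.1 kcal/mol up to the saddle point, -23.0 kcal/mol from end to end of the path. The saddle point has C5-C8 at 2.24 Å (bond order 0.17), C5-C3 at 1.61 Å (bond order 0.77) and C8-N4 at 2.09 Å (bond order 0.27). 39%: so far, on the mean, the three forming and breaking bonds have come at the saddle point; over 90 steps of the class, computed alike, the median is 40%, and the middle eight tenths run from 39% to 41%: this step lies at the lower edge of that span. These steps split at their median reaction energy, -23.2 kcal/mol: the more downhill half has its saddle points at a median of 40%, the other half at 40%: in this class the two halves do not part clearly; this step is of the less downhill half. Three classes, computed alike and ordered by their median reaction energies, each with that median and, behind it, the median of how far the bonds have come at its saddle points: 1,461 steps of the kind a 1,3-dipolar cycloaddition of a nitrile oxide to an alkene: -34.6 kcal/mol, 26%; this step's own class, 90 steps: -23.2 kcal/mol, 40%; 74 steps of the kind a loss of dinitrogen from a 2,5-disubstituted tetrazole to a nitrile imine: +20.4 kcal/mol, 68%. This step's barrier is better taken from ωB97M-V/def2-TZVP, which on the same geometries gives 33.8 kcal/mol. For steps of this kind ωB97M-V/def2-TZVP puts the reaction energy about 10 kcal/mol lower than B3LYP-D3(BJ)/def2-SVP does, which would make it about -33 kcal/mol for this step. At ωB97M-V/def2-TZVP the median reaction energy for this step's class would be about -33 kcal/mol in place of -23.2 kcal/mol. At ωB97M-V/def2-TZVP the median reaction energy for the 1,3-dipolar cycloaddition of a nitrile oxide to an alkene would be about -45 kcal/mol in place of -34.6 kcal/mol.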